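The bromo member is drawn as `Br/[CH:8]=[CH:5]/[CH:2]=[CH2:3].CN(C)C(=O)C[CH:7]=[O:4]>>CN(C)C(=O)C[C@@H:7]1[CH2:3][CH:2]=[CH:5][C@H:8](Br)[O:4]1`. Its partners are the diene `[CH2:3]=[CH:2]/[CH:5]=[CH:8]/Br`, with a bromine on the terminal carbon C8, and `CN(C)C(=O)C[CH:7]=[O:4]`, whose aldehyde group holds C7 and O4 and whose dimethylamide group stands one methylene away from C7. The hydrogen member, `[CH2:3]=[CH:2][CH:5]=[CH2:8].CN(C)C(=O)C[CH:7]=[O:4]>>CN(C)C(=O)C[C@@H:7]1[CH2:3][CH:2]=[CH:5][CH2:8][O:4]1`, has hydrogen on C8 and differs in nothing else. Two bonds form, C3-C7 and C8-O4. The varied group therefore sits on an atom that gains a bond. In the drawn product a ring of six atoms closes, C2-C5 rises to a double bond, and C3-C2, C5-C8 and C7-O4 each drop to a single bond.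

From the structures one would expect bromine to play two opposing roles. The forecaster reasoned that bromine would withdraw electron density from the diene and make it a poorer nucleophile, which should raise the barrier. The forecaster argued that the lone pairs of bromine could also feed C8, expected to be an electron-poor terminus at the transition state. The forecaster inferred this donor role from the place of bromine next to the ring oxygen in the product. The forecaster concluded that the bromo member would have the lower barrier, and it guessed a size for the gap.

Unless something else is named, an energy here is an electronic energy at ωB97M-V/def2-TZVP on geometries from B3LYP-D3(BJ)/def2-SVP in the gas phase and a barrier is counted from the separated molecules. The blind forecast that the bromo member would have the lower barrier holds: the barrier in electronic energy above the separated molecules at ωB97M-V/def2-TZVP//B3LYP-D3(BJ)/def2-SVP in the gas phase for the bromo member, 23.9 kcal/mol, is lower than that for the hydrogen member, 25.0 kcal/mol. Set side by side, the barrier in electronic energy above the separated molecules at ωB97M-V/def2-TZVP//B3LYP-D3(BJ)/def2-SVP in the gas phase of the bromo member lies 1.1 kcal/mol below that of the hydrogen member. On the size of the gap, the blind forecast of 1.5 kcal/mol for the gap by which the bromo member would lie below the other, both barriers taken in electronic energy above the separated molecules at ωB97M-V/def2-TZVP//B3LYP-D3(BJ)/def2-SVP in the gas phase, came out 0.4 kcal/mol too large, which counts as a hit.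

Each transition state here is endo, its reacting atoms forming a ring of six atoms. The bromine stands on C8. The bond to ask about is C8-O4, set against its partner C3-C7. The bond orders are of Wiberg's kind, in the IAO basis and the charges are IAO charges, at B3LYP-D3(BJ)/def2-SVP. Of the two forming bonds, C3-C7 is further along than C8-O4 at the transition state of the bromo member. For the evenness of the bond changes in each member, the synchronicity at the transition state of the hydrogen member, 0.84, is larger than that at the transition state of the bromo member, 0.69. At C8, the atom that carries the varied group, the charge on C8 at the transition state of the hydrogen member, -0.13 e, is more negative than that at the transition state of the bromo member, -0.08 e. Beyond these, the two members are about the same in the mean share of their change in bond order that the two forming bonds have made, the charge on C3, the charge on C7 and the charge on O4, all at the transition state. The step ends in the ring `CN(C)C(=O)C[C@@H]1CC=C[C@H](Br)O1` for the bromo member and `CN(C)C(=O)C[C@@H]1CC=CCO1` for the hydrogen member, and the reaction energy in electronic energy between the separate, relaxed molecules of the two sides at ωB97M-V/def2-TZVP//B3LYP-D3(BJ)/def2-SVP in the gas phase for the bromo member, -33.5 kcal/mol, is lower than that for the hydrogen member, -28.2 kcal/mol. Taken at the level of the geometries, the barrier in electronic energy above the separated molecules at B3LYP-D3(BJ)/def2-SVP in the gas phase for the hydrogen member, 19.7 kcal/mol, and that for the bromo member, 18.8 kcal/mol, are about the same.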